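`C/[CH:1]=[C:2](\O)[CH:8](C)[C:6](N)=O>>C[CH:1]([C:6](N)=O)/[C:2](O)=[CH:8]\C` Which has come furthest at the transition state: the new bond from the amide carbonyl carbon to the methyl-bearing alkene carbon, or the old bond from that carbonyl carbon to the methine carbon beside the enol? The reactant `C/[CH:1]=[C:2](\O)[CH:8](C)[C:6](N)=O` is an enol whose hydroxyl-bearing carbon holds a methine carbon with a methyl group and a primary amide group; the product `C[CH:1]([C:6](N)=O)/[C:2](O)=[CH:8]\C` has the same groups with the amide on the other side of the enol carbon. C6-C1 forms and C8-C6 breaks, and the reacting atoms make a ring of four atoms at the transition state.

Bond by bond, the Wiberg order (IAO basis, at B3LYP-D3(BJ)/def2-SVP) at the reactant end of the path, then at the transition state, then at the product end: C6-C1 0.02, 0.57, 0.92; C8-C6 0.91, 0.56, 0.02; C8-C2 0.99, 1.16, 1.82; C2-C1 1.80, 1.16, 1.00. For the carbonyl carbon C6 of the amide group, which changes its carbon neighbour in this step, at the transition state C6-C1, which forms, has gone through 61% of its change in bond order, the most among the bonds that form or break, and C8-C6, which breaks, through 40%, the least. A synchronicity of 1 would mean that the bonds that form or break (C6-C1 and C8-C6) have all gone through the same share of their change in bond order at the transition state; it is 0.79, and the bonds that only change their order are not counted in it.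

In e, and once more in the order reactant end of the path, transition state, product end, the labelled atoms bear these IAO charges, at B3LYP-D3(BJ)/def2-SVP: C6 0.43, 0.42, 0.43; C8 -0.15, -0.21, -0.18; C2 0.20, 0.34, 0.17; C1 -0.23, -0.23, -0.17. C2 is the enol carbon, which bears the hydroxyl group and lies between C1 and C8; C2 is more positive at the transition state than at either end of the path: by 0.14 e than at the reactant end, by 0.17 e than at the product end. Summed without regard to sign, the charge on the labelled atoms is larger at the transition state than at either end of the path. Reactant end of the path, transition state, product end: in that order, the sum of the Wiberg orders of the changing bonds that end at one atom: C2 (C8-C2 and C2-C1): 2.79, 2.32, 2.82, the transition state's the lowest of the three. Of every 100 labelled carbon and hydrogen atoms, in the steps computed for this set as this one was, that have two or more changing bonds and are more positive at the transition state than at either end of the path, the sum of these bonds' orders is lowest at the transition state, by 0.10 or more against both ends, in 84, neither lowest nor highest by that much in 15, and highest in 1; C2 is one of the 84 with the lowest sum at the transition state.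

For the migration of the amide group across the enol carbon the calculation gives a 72.5 kcal/mol barrier in electronic energy above the minimum at the reactant end of the path at ωB97M-V/def2-TZVP//B3LYP-D3(BJ)/def2-SVP in the gas phase.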